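`CCO/[C:3]([C:9](CC)=[O:6])=[C:1](\C)[O:4][C:8](C)=O>>CCO/[C:3](=[C:9](\CC)[O:6][C:8](C)=O)[C:1](C)=[O:4]`

`CC[C:9](=[O:6])/[C:3](Cl)=[C:1](/C)[O:4][C:8](C)=O>>CC/[C:9]([O:6][C:8](C)=O)=[C:3](\Cl)[C:1](C)=[O:4]`

Read from left to right, both reactions drawn here are of one class: each is a 1,5-shift of an acyl group between the two oxygens of an enol ester of a 1,3-dicarbonyl compound.

What stays the same in the ethoxy member and the chloro member is the skeleton. Each starting material is an enol ester: C1 carries a methyl group and the ester oxygen O4, and C1 is double-bonded to C3. C3 is joined to C9, the carbonyl carbon of an ethyl ketone, whose oxygen is O6. C8 is the carbonyl carbon of the acetyl group on O4. The reaction hands that acetyl group across the chain from one oxygen to the other: O6-C8 forms and O4-C8 breaks, in the same step. The chain changes with it. C1-O4 rises to a double bond, and O6-C9 drops to a single bond. C9-C3 rises to a double bond, and C3-C1 drops to a single bond. The one change between the two reactions is the group on C3: the ethoxy member has an ethoxy group there, the chloro member a chlorine atom. C3 is the middle carbon of the chain, next to C1 and C9 and two bonds from each oxygen; it is bonded to neither oxygen and to C8 in neither structure. Each product is again an enol ester, now with the acetyl group on O6 at C9, which keeps its ethyl group, and with a methyl ketone at C1.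

The two barriers have the same kind of zero: the reactant at its lowest located minimum; two barriers that lie 1.0 kcal/mol or less apart count as too close to call; all barriers here come from one level, B3LYP-D3(BJ)/def2-SVP, in the gas phase; the geometries come from B3LYP-D3(BJ)/def2-SVP for both kinds of energy, the harmonic frequencies from the same level; 298.15 K and 1 atm, ideal gas, are the conditions of the free energies. In electronic energy the calculation gives 14.0 kcal/mol for the ethoxy member and 12.9 kcal/mol for the chloro member; the gap is 1.1 kcal/mol, and the lower barrier is the chloro member's. In free energy the barrier is 16.0 kcal/mol for the ethoxy member and 14.4 kcal/mol for the chloro member; the chloro member's is the lower by 1.6 kcal/mol. Between electronic energy and free energy the two barriers move by +2.0 kcal/mol (the ethoxy member) and +1.5 kcal/mol (the chloro member); the gap between the two, counted as the chloro member's barrier less the ethoxy member's, changes from -1.1 kcal/mol to -1.6 kcal/mol, by 0.5 kcal/mol. With 311 pairs of 235 reactions of this class counted, the sizes of the moves have these medians: 0.6 kcal/mol for a barrier, 0.4 kcal/mol for a gap; for eight of ten gaps the move is 0.7 kcal/mol or less; 175 of the pairs have a gap that is called in electronic energy: in free energy the order is kept in 148 of these, turned round in none and too close to call in 27; this pair is among those counted. With a further pair of the class in view, the estimate of the gap in free energy is the gap in electronic energy, to within 0.7 kcal/mol in eight cases of ten; a barrier by itself moves by 0.6 kcal/mol in the median, more than a gap (0.4 kcal/mol) but less than twice as far; these numbers are on the change of the kind of energy alone, not on how true the harmonic treatment is. The gap of this pair moves by 0.5 kcal/mol, which lies within the 0.7 kcal/mol that covers eight cases of ten; the chloro member has the lower barrier in electronic energy and in free energy alike: the order holds.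

How often such an estimate holds was counted on some computed cases of the class; for further cases it may hold less often.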